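The forecaster thought first of a carbamoyl group changing places. In the reactant `C/[N:4]=[C:1](\N)N[O:7][C:6](N)=O` the carbamoyl carbon C6 hangs on the oxygen O7, and O7 is linked through a nitrogen to the carbon C1, which carries an amino group and is drawn with a double bond to the methylated nitrogen N4. In the product `C[N:4]([C:6](N)=O)[C:1]1(N)N[O:7]1` the carbamoyl group stands on N4, and C1, the linking nitrogen and O7 make up a ring of three atoms.

Which bonds have to change? C6-O7 breaks, C6-N4 forms, and C1-O7 closes the small ring. C1-N4 drops to a single bond.

How would the electrons move? The forecaster pictured N4 attacking the carbamoyl carbon as a nucleophile. It reasoned that the departing carbamoyl group would leave the lone pair of O7 free to push onto C1. It thought that C1 would become electrophilic because N4 gives its lone pair away.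

What would this cost? The forecaster expected a costly step, because a three-membered ring has to be built while the conjugation of the amidine part is given up. It reasoned that the amino groups on the two carbons and the methyl group on N4 would help somewhat, but that they could not offset the price of the ring.

What would the transition state look like? The forecaster expected it to be close to the product in shape. The ring bond should then already be fairly short, and the breaking bond should be considerably stretched. It concluded that the transition state would lie late on the path.

Now to the calculation, beginning with the geometry. The reacting atoms C1, N4, C6 and O7 form a ring of four atoms at the saddle point, and the calculation gives a single imaginary frequency of 251i cm-1. For the migrating carbon it gives C6-N4 at 1.49 Å at the transition state, against C6-N4 at 1.39 Å at the product end of the path.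

How close has the oxygen come to C1? The calculation gives C1-O7 at 2.06 Å at the transition state. On this distance, the forecast of 1.95 Å for C1-O7 came out 0.11 Å too short, which counts as a hit.

How far has the oxygen let go of the carbamoyl carbon? The bond starts with C6-O7 at 1.38 Å at the reactant end of the path, and the calculation then gives C6-O7 at 2.28 Å at the transition state. On this distance, the forecast of 1.85 Å for C6-O7 came out 0.43 Å too short. In the motion across the saddle point, C6-O7 makes up 75% of the stretching of the three forming and breaking bonds in the imaginary mode.

Where does the charge go? A word on terms: by bond order is meant the Wiberg bond order in the IAO basis, by charge the IAO charge, at B3LYP-D3(BJ)/def2-SVP. The calculation puts a charge of -0.27 e on O7 at the reactant end of the path and a charge of -0.63 e on O7 at the transition state. For the attacking nitrogen it gives a charge of -0.39 e on N4 at the reactant end of the path and a charge of -0.18 e on N4 at the transition state.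

How far along is each bond? By the calculation, C6-N4 has covered 76% of the way to its product bond order, and C6-O7 has covered 84% of the way to its product bond order. For the ring closure, C1-O7 has covered 18% of the way to its product bond order. Over the whole set, the three forming and breaking bonds have made 59% of their change in bond order on average. On the place of the saddle point along the path: the blind forecast that the transition state would be late does not hold: the transition state is central.

How high is the barrier? As a convention, what follows is electronic energy at ωB97M-V/def2-TZVP on geometries from B3LYP-D3(BJ)/def2-SVP in the gas phase wherever nothing else is named, with each barrier counted from the minimum at the reactant end of the path. Between the two ends the calculation gives a 16.8 kcal/mol reaction energy in electronic energy between the minima at the two ends of the path at ωB97M-V/def2-TZVP//B3LYP-D3(BJ)/def2-SVP in the gas phase. For the climb itself it gives a barrier of 47.3 kcal/mol in electronic energy above the minimum at the reactant end of the path at M06-2X/def2-TZVP//B3LYP-D3(BJ)/def2-SVP in the gas phase. It also gives a barrier of 44.2 kcal/mol in electronic energy above the minimum at the reactant end of the path at ωB97M-V/def2-TZVP//B3LYP-D3(BJ)/def2-SVP in the gas phase. On this height, the blind forecast of 48.0 kcal/mol for the barrier in electronic energy above the minimum at the reactant end of the path at ωB97M-V/def2-TZVP//B3LYP-D3(BJ)/def2-SVP in the gas phase came out 3.8 kcal/mol too high.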